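Given `[H]/[C-:7]=[N+:1]1/N(O)C[C:9]1=C>>C=[C:9]1CN(O)[N:1]=[CH:7]1`, with C9-C7 to be made and C9-N1 to be broken, how do the barrier's values differ between two kinds of calculation, and what do I allow for on a next step of this sort?

Sorted by what happens to the bonds, this step stands with steps that start from one molecule, from a public data set, recomputed alike, in which likewise a carbon-carbon bond forms and a carbon-nitrogen bond breaks. The sorting looks at the changing bonds and at which of them share an atom, at nothing beyond in the molecule; the members hold up to 10 non-hydrogen atoms.

Look at the reactant's ring. It has four atoms: N1, a second nitrogen that bears a hydroxyl group, a methylene carbon and C9. C9 carries an exocyclic methylene group through a double bond. N1 carries a formal positive charge, and outside the ring a double bond joins it to C7. C7 bears one hydrogen and a formal negative charge. C9 and C7 are both neighbours of N1, and no bond joins them to each other. C9-N1 breaks, which opens the four-membered ring, and C9-C7 forms, which hands C9 over from N1 to C7. The new ring in `C=[C:9]1[CH:7]=[N:1]N(O)C1` has five atoms, with C7 as its added member. C7 now bears C9, its hydrogen and a double bond to N1, and C9 bears C7 in place of N1. Neither C7 nor N1 carries a formal charge any more.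

The geometries come from B3LYP-D3(BJ)/def2-SVP; the barriers, electronic energies in the gas phase, count from the minimum at the reactant end of the path. This step's barrier is 47.9 kcal/mol at B3LYP-D3(BJ)/def2-SVP and 41.9 kcal/mol at ωB97M-V/def2-TZVP: it moves by -6.0 kcal/mol. Over 155 steps of the class, computed alike, that change has a median of +0.3 kcal/mol; its middle eight tenths run from -5.1 kcal/mol to +6.3 kcal/mol: this step lies under the lower end of that span. In the median the class hardly moves, by +0.3 kcal/mol: what matters is the allowance; for a next step computed alike expect the barrier at ωB97M-V/def2-TZVP within 6.0 kcal/mol of its barrier at B3LYP-D3(BJ)/def2-SVP plus the class's median: the sum lay that near in eight of ten or more of the steps counted. This step's own barriers, 47.9 kcal/mol at B3LYP-D3(BJ)/def2-SVP and 41.9 kcal/mol at ωB97M-V/def2-TZVP, differ by 6.0 kcal/mol; adding the median gives 48.2 kcal/mol and leaves 6.3 kcal/mol: outside the allowance; here the barrier at B3LYP-D3(BJ)/def2-SVP taken as it is lies nearer than the sum. This step is one of the 155 steps counted.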